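Reactant end of the path, every bond still as drawn, and the whole step in one line is `CC[C@@]1(C(=O)OC)C[C@@:5]2(C)[N:3]=[N:6][C@@H:2]1[N:4]=[N:1]2>>CC[C@@]1(C(=O)OC)C[C:5](C)=[N:3][N:6]=[CH:2]1.[N:4]#[N:1]`. As drawn, from left to right, this step is a retro-Diels-Alder loss of dinitrogen from the bicyclic adduct of an azine and an alkene.

Start with the left side, which holds one molecule. It is a bicycle with two bridgehead carbons, C5 and C2, joined by three bridges of two atoms each. Two of the bridges are nitrogen pairs: N3 and N6 in one, N1 and N4 in the other, each pair drawn with a nitrogen-nitrogen double bond. The third bridge is all carbon: a methylene group bonded to C5, then a quaternary ring carbon bonded to C2.

Now the groups at the reacting atoms. C5 carries a methyl group, and its neighbour in the carbon bridge is that methylene group. C2 carries one hydrogen. Its neighbour in the carbon bridge is the quaternary carbon, which holds an ethyl group and a methyl ester group. The two bridgeheads are not alike as drawn: methyl on one, hydrogen on the other, and the ester and ethyl groups one atom away from C2. The four nitrogen atoms carry no substituents: each is bonded to its bridgehead and its partner nitrogen.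

What changes, going left to right. C5-N1 breaks and N4-C2 breaks, and these are the two bonds the drawing cuts. The pair N1 and N4 leaves as dinitrogen, with N1-N4 drawn triple on the right side. What stays is one ring. In it C5-N3 rises to a double bond, C2-N6 rises to a double bond, and N6-N3 drops to a single bond. The atoms C5, N3, N6 and C2 now stand in a row as a chain of double, single and double bonds. The product ring has six atoms, the four of that chain plus the two of the carbon bridge. The methyl, ethyl and ester groups are drawn the same on both sides. The reactant has three stereocentres, and in the product the quaternary carbon is the one stereocentre left.

How far have the two breaking bonds come at the saddle point, and where does this step stand among its class?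

Energies are electronic, at B3LYP-D3(BJ)/def2-SVP in the gas phase, counted from the minimum at the reactant end of the path; how far a bond has come means the share made of its change in Wiberg bond order between the path's two ends. The barrier comes to 9.4 kcal/mol, the reaction energy to -34.8 kcal/mol. The saddle point in numbers: C5-N1 1.83 Å (bond order 0.54) and N4-C2 1.80 Å (bond order 0.58). 42%: so far, on the mean, the two breaking bonds have come at the saddle point; over 376 steps of the class, computed alike, the median is 39%, and the middle eight tenths run from 36% to 42%: this step lies at the upper edge of that span, within a point of its end. Of these steps the half with a reaction energy of -35.3 kcal/mol or under has its saddle points at a median of 38%, the other half at 39%: within a point of each other: in this class the two halves do not part; this step is of the less downhill half. Beside two other classes computed alike, from the most downhill on, each with its median reaction energy and the median of how far the bonds have come at its saddle points: this step's own class, 376 steps: -35.3 kcal/mol, 39%; 66 steps of the kind a 1,3-dipolar cycloaddition of a diazo compound to an imine: -14.9 kcal/mol, 37%; 78 steps of the kind a selenoxide syn elimination: -6.5 kcal/mol, 46%. Eight of ten or more of the steps of this step's class keep within 3 points of its median; allow for as much on a next step of the class.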